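The methyl member is drawn as `C/[C:7](C1OCCO1)=[S+:9]\[O-:4].C[CH:8]=[CH2:2]>>C[C@@:7]1(C2OCCO2)[S:9][O:4][CH2:2][C@H:8]1C`, and the formyl member as `C/[C:7](C1OCCO1)=[S+:9]\[O-:4].O=C[CH:8]=[CH2:2]>>C[C@@:7]1(C2OCCO2)[S:9][O:4][CH2:2][C@H:8]1C=O`. The two reactions shown share their class: either one, taken from left to right as drawn, is a 1,3-dipolar cycloaddition of a sulfine (a thiocarbonyl oxide) to an alkene. The single change between the two structures is one group on the alkene: a methyl group in the methyl member, a formyl group in the formyl member. The left-hand side of each reaction holds two separate molecules. One is the sulfine, in which C7 is doubly bonded to S9, S9 carries a formal positive charge, and O4, bonded to S9, carries a formal negative charge. The other is the alkene, with its double bond C8-C2 and C2 as a methylene end. The right-hand side of each reaction holds one uncharged molecule, with a five-membered ring that runs through C7, S9, O4, C2 and C8. Two bonds form, C7-C8 and O4-C2. C7-S9 and C8-C2 each drop to a single bond, and the formal charges on S9 and O4 are gone. The changed group stands directly on C8, an atom whose bonds change. On the left-hand side C8 is an alkene carbon; on the right-hand side it is a ring atom bonded to C7 and C2. Structures are not part of the comparison: reactants and products are the gas-phase ones in both media; the four reaction energies are electronic energies, computed at B3LYP-D3(BJ)/def2-SVP; reaction energies are ranked with their signs, the more negative being the lower, and not ranked at 1.0 kcal/mol or less apart; either member's reaction energy is a difference between the separate, relaxed molecules of the two sides: right-hand side less left-hand side. Taken in the gas phase, the reaction energy is -42.4 kcal/mol in the methyl member's case and -39.2 kcal/mol in the formyl member's; the methyl member's reaction energy is the lower of the two, by 3.2 kcal/mol. The methyl member has a reaction energy of -39.8 kcal/mol in a conductor-like polarizable continuum model of acetonitrile, the formyl member one of -35.5 kcal/mol, so that the methyl member lies 4.3 kcal/mol lower. The formyl member's reaction energy less the methyl member's equals the energy of an exchange on paper, in which the formyl member's reaction runs forwards and the methyl member's backwards. Putting the conductor-like model of acetonitrile in place of the gas phase shifts the methyl member's reaction energy by +2.6 kcal/mol and the formyl member's by +3.7 kcal/mol; the difference between the two changes by 1.1 kcal/mol, from +3.2 kcal/mol to +4.3 kcal/mol. From 376 reactions of this class 480 pairs were formed and counted: the median sizes are 3.4 kcal/mol for the shift of a reaction energy and 0.6 kcal/mol for the change of a difference; in eight pairs out of ten the change stays at 1.1 kcal/mol or less; a lower member is named in the gas phase in 374 pairs; in the conductor-like model of acetonitrile that member stays lower in 338, gives way in none, and the call is too close in 36; that count includes this pair. Looking ahead to the next pair of this class, estimate the difference in the conductor-like model of acetonitrile by the one in the gas phase; eight times out of ten the two lie within 1.1 kcal/mol; of the 374 ranked pairs the ranking survives in 338; one reaction energy alone shifts by 3.4 kcal/mol in the median, at least double the 0.6 kcal/mol of a difference; the accuracy of the continuum model is not what these counts test. This pair: a change of 1.1 kcal/mol in the difference, within the 1.1 kcal/mol that covers eight pairs in ten; the methyl member stays the lower member, in the gas phase and in the conductor-like model of acetonitrile.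

How often such an estimate holds was counted on some computed cases of the class; for further cases it may hold less often.

Oxidised sulfur needs a larger basis than def2-SVP. With the geometries unchanged, a better level, ωB97M-V/def2-TZVP, gives gas-phase reaction energies of -34.5 kcal/mol for the methyl member and -31.6 kcal/mol for the formyl member.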